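The ring in which the bonds change belongs to the step `CO[C:4]1=[CH:7][CH:6]=[CH:3]C1.CC(=O)[C:9]#[CH:5]>>CO[C@@:4]12C[C@@H:3]([CH:6]=[CH:7]1)[C:9](C(C)=O)=[CH:5]2`: at the saddle point it holds six atoms, C4, C7, C6, C3, C9 and C5. In the five-membered ring of `CO[C:4]1=[CH:7][CH:6]=[CH:3]C1`, C4 carries the methoxy group, and a methylene carbon links C3 with C4. In `[CH:5]#[C:9]C(C)=O`, C9 bears the acetyl group and C5 is the terminal alkyne carbon. Two bonds form, C4-C5 and C3-C9. C4-C7 and C6-C3 each drop to a single bond, C7-C6 rises to a double bond, and the triple bond C5-C9 ends as a double bond. In the bicyclic product `CO[C@:4]12[CH:7]=[CH:6][C@H:3](C1)[C:9](C(C)=O)=[CH:5]2`, the methylene carbon forms a one-carbon bridge between C3 and C4.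

As drawn, from left to right, this step is a Diels-Alder reaction with an alkyne as the dienophile.

Turning an acyl group about its bond to the alkyne carbon can give more than one saddle point, and only one of them is given here, so its barrier is not shown to be the lowest; in a check of twelve reactions of ester and ketone alkynes (b3lyp-d3bj with def2-svp, three starts each, one group turned) two or three were found, the next about as high as the lowest on ten.

The saddle point and the minima on both sides were optimised at B3LYP-D3(BJ)/def2-SVP, and every other level named below is a single point on those structures. How high is the barrier at each level? What reaction energy belongs to each level? How large is the shift of each barrier against the level of the optimisation?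

Here the level is B3LYP-D3(BJ)/def2-SVP in the gas phase, energies are told in electronic energy and a barrier is measured from the separated molecules, save where something else is named. The starting value for the saddle point is a 10.6 kcal/mol barrier above the separated molecules, in electronic energy at B3LYP-D3(BJ)/def2-SVP in the gas phase. Next comes a 19.6 kcal/mol barrier above the separated molecules, in electronic energy at B3LYP/def2-SVP//B3LYP-D3(BJ)/def2-SVP in the gas phase. A change of basis set yields a 9.1 kcal/mol barrier above the separated molecules, in electronic energy at B3LYP-D3(BJ)/6-31G(d)//B3LYP-D3(BJ)/def2-SVP in the gas phase. Another basis set yields a 13.5 kcal/mol barrier above the separated molecules, in electronic energy at B3LYP-D3(BJ)/def2-TZVP//B3LYP-D3(BJ)/def2-SVP in the gas phase. A different functional on that basis set gives a 10.0 kcal/mol barrier above the separated molecules, in electronic energy at PBE0-D3(BJ)/def2-TZVP//B3LYP-D3(BJ)/def2-SVP in the gas phase. The remaining level, with a functional and a basis set of its own, gives a 16.3 kcal/mol barrier above the separated molecules, in electronic energy at ωB97X-D/6-311+G(d,p)//B3LYP-D3(BJ)/def2-SVP in the gas phase.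

Now the reaction energies, in the same order of levels. For the formation of the bicyclic product, the level of the optimisation yields a -37.3 kcal/mol reaction energy between the separate, relaxed molecules of the two sides, in electronic energy at B3LYP-D3(BJ)/def2-SVP in the gas phase. Next stands a -29.0 kcal/mol reaction energy between the separate, relaxed molecules of the two sides, in electronic energy at B3LYP/def2-SVP//B3LYP-D3(BJ)/def2-SVP in the gas phase. The change of basis set brings a -38.8 kcal/mol reaction energy between the separate, relaxed molecules of the two sides, in electronic energy at B3LYP-D3(BJ)/6-31G(d)//B3LYP-D3(BJ)/def2-SVP in the gas phase. The other basis set brings a -30.8 kcal/mol reaction energy between the separate, relaxed molecules of the two sides, in electronic energy at B3LYP-D3(BJ)/def2-TZVP//B3LYP-D3(BJ)/def2-SVP in the gas phase. The different functional on that basis set gives a -41.7 kcal/mol reaction energy between the separate, relaxed molecules of the two sides, in electronic energy at PBE0-D3(BJ)/def2-TZVP//B3LYP-D3(BJ)/def2-SVP in the gas phase. The remaining level gives a -38.2 kcal/mol reaction energy between the separate, relaxed molecules of the two sides, in electronic energy at ωB97X-D/6-311+G(d,p)//B3LYP-D3(BJ)/def2-SVP in the gas phase.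

The shifts of the barrier come in the same sequence, each counted against the level of the optimisation. To begin with, in electronic energy in the gas phase, the change from B3LYP-D3(BJ)/def2-SVP to B3LYP/def2-SVP//B3LYP-D3(BJ)/def2-SVP raises the barrier, counted from the separated molecules, by 9.0 kcal/mol. Next, in electronic energy in the gas phase, the change from B3LYP-D3(BJ)/def2-SVP to B3LYP-D3(BJ)/6-31G(d)//B3LYP-D3(BJ)/def2-SVP lowers the barrier, counted from the separated molecules, by 1.5 kcal/mol. For the other basis set, in electronic energy in the gas phase, the change from B3LYP-D3(BJ)/def2-SVP to B3LYP-D3(BJ)/def2-TZVP//B3LYP-D3(BJ)/def2-SVP raises the barrier, counted from the separated molecules, by 2.9 kcal/mol. With the different functional, in electronic energy in the gas phase, the change from B3LYP-D3(BJ)/def2-SVP to PBE0-D3(BJ)/def2-TZVP//B3LYP-D3(BJ)/def2-SVP moves the barrier, counted from the separated molecules, by 0.6 kcal/mol: the two values count as about the same. Finally, in electronic energy in the gas phase, the change from B3LYP-D3(BJ)/def2-SVP to ωB97X-D/6-311+G(d,p)//B3LYP-D3(BJ)/def2-SVP raises the barrier, counted from the separated molecules, by 5.7 kcal/mol.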